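`C[c:5]1[n:7][n:4][n:9](-c2ccoc2)[n:1]1`

A methyl group sits on C5 and a furan ring sits on N9; the furan is tied on through a carbon with no bond to its oxygen. The step as drawn is `C[c:5]1[n:7][n:4][n:9](-c2ccoc2)[n:1]1>>C[C:5]#[N+:1][N-:9]c1ccoc1.[N:7]#[N:4]`. As drawn, from left to right, this step is a loss of dinitrogen from a 2,5-disubstituted tetrazole to a nitrile imine.

The tetrazole is a five-membered ring of four nitrogens and one carbon. Read round the ring, the atoms run C5, N7, N4, N9, N1 and back to C5. The two substituted ring atoms therefore stand apart: N1 alone lies between them on one side, the pair N7 and N4 on the other. N1, N4 and N7 carry no substituent at all, and the drawn tetrazole carries no formal charge.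

Two bonds break, C5-N7 and N9-N4. These are the two ring bonds that tie the pair N4 and N7 to the rest of the ring, so that pair leaves as dinitrogen, a separate molecule of two atoms with a triple bond between N4 and N7. The tetrazole ring is gone. The other product is an open chain in which N1 keeps its two neighbours, C5 and N9. C5 now bears the methyl group and a triple bond to N1; N1 carries a formal plus charge; N9 carries a formal minus charge and still bears the furan ring. The methyl group and the furan ring have no bond among those that change, and no hydrogen moves.

Both barriers are electronic energies in the gas phase, counted from the minimum at the reactant end of the path, on geometries from B3LYP-D3(BJ)/def2-SVP. From B3LYP-D3(BJ)/def2-SVP to ωB97M-V/def2-TZVP this step's barrier goes from 39.6 kcal/mol to 47.1 kcal/mol: by +7.5 kcal/mol. Of its class 55 steps are computed alike: for them that move has a median of +7.6 kcal/mol, and eight of ten lie between +7.3 kcal/mol and +7.9 kcal/mol: this step lies inside that span. For a next step of this class computed alike: add the class's median to the barrier at B3LYP-D3(BJ)/def2-SVP and allow for 0.3 kcal/mol: in eight of ten or more of these steps the sum lay that near the barrier at ωB97M-V/def2-TZVP. For this step the sum is 47.2 kcal/mol and the barrier at ωB97M-V/def2-TZVP 47.1 kcal/mol: 0.1 kcal/mol apart, within the allowance; with nothing added the two barriers lie 7.5 kcal/mol apart; this step is itself among the 55 steps counted.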